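Let us put the drawing on the board and stand back from it: `C1C[C@@]([C@H](O)N2[C@H](CC[C@H](C)[C@@H]12)c1ccccc1)(SC)C[C:2]#[CH:4].c1c([N:8]=[N+:1]=[N-:9])ccc(c1)OC>>c1c(-[n:8]2[cH:4][c:2](C[C@]3([C@@H](N4[C@H](CC[C@H](C)[C@H]4CC3)c3ccccc3)O)SC)[n:9][n:1]2)ccc(c1)OC`. The forecaster had the drawings, the changing bonds, the method and what was asked, but no number. The forecaster reasoned that this would be a thermal, uncatalysed step in which both new bonds would form at once.

The reaction is a cycloaddition of an azide to a terminal alkyne that gives the 1,4-triazole.

Let us read the drawing ourselves. In the substrate, C2 and C4 are the two carbons of the triple bond. C4 carries the terminal hydrogen, and C2 carries a methylene group that links the alkyne to the ring carbon bearing the methylthio group. In the anisyl azide, N8 is bonded to the methoxyphenyl ring, N1 is the central nitrogen and N9 is the terminal one. Between the two partners, C4-N8 and C2-N9 form, and the triazole ring closes.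

Now we follow the forecaster toward a barrier. The forecaster judged the alkyne unactivated, with only a methylene link to the bicyclic core. The forecaster argued that the methoxy group would do little to help against such an alkyne. It expected the main cost to lie in bending the azide and the alkyne out of their linear shapes. The forecaster also reasoned that attractive contacts between the partners would place the barrier a little higher.

Next we take the forming bonds as the forecaster pictured them. It expected both to be long at the saddle point because the ring closure should release a great deal of energy. The forecaster mistakenly thought that unhindered N9 would carry the larger share of the azide's nucleophilic density, though an azide's nucleophilic end is the substituted nitrogen, here N8. It concluded that C2-N9 would be the shorter bond even at the substituted carbon. On the same premise, the forecaster judged the aryl-bearing N8 less available, so C4-N8 would be the longer bond. The methylene link should hold the substituent away from the azide and only slightly lengthen the bond at C2.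

Now we turn to the calculation. Behind the coordinates and energies stands OrbMol v2 (a neural network potential). The potential approximates ωB97M-V/def2-TZVPD. A small network taught on similar steps at the potential's target DFT level corrected geometries and energies alike. The zero is the complex of the two partners, with gas-phase electronic energy.

Let us take the energies of the step. Across the whole step we write down an energy of reaction of -70.8 kcal/mol from one end of the path to the other. For the height of the step we write down a 22.5 kcal/mol barrier. The blind forecast of 25.0 kcal/mol for the barrier lies 2.5 kcal/mol over the calculated value. Only one starting conformer and arrangement of the partners was followed.

What do the bonds look like at the saddle point? Bond orders (Wiberg) and charges are those of GFN2-xTB. The two new bonds show a C4-N8 bond order of 0.23 at the saddle and a C2-N9 bond order of 0.26. The alkyne carbons have a C4-C2 bond order of 2.59. Within the azide we find an N8-N1 bond order of 1.44 and an N1-N9 bond order of 2.07.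

Between the partners, the substrate has given up electron density at the saddle point, and the anisyl azide has taken up electron density at the transition state.

Let us look at the product for comparison, where the ring shows C4-N8 of length 1.35 Å at the path's end and a C2-N9 distance of 1.36 Å at the product end.

Back on the saddle point, the bond at C4 comes out with a C4-N8 separation of 2.17 Å at the transition state. The guess of 2.22 Å for C4-N8 is 0.05 Å longer than the calculated value. For the bond at C2 we have C2-N9 measuring 2.14 Å at the saddle. The guess of 2.10 Å for C2-N9 is 0.04 Å shorter than the calculated value.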